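`[Pd:1]([Cl:2])(<-[C:5]1N(C=CN1c1c(C(C)C)cccc1C(C)C)c1c(C(C)C)cccc1C(C)C)[C@H:4]([CH2:6]c1cccc(C)c1N1C(=S)N(C)CC1=O)C(=O)OC`

The ester on C4 and the aryl ring on C6, with its five-membered ring bearing a thiocarbonyl and a carbonyl, come through this step untouched. That leaves your question: how much energy does this step cost? Here is the step: `[Pd:1]([Cl:2])(<-[C:5]1N(C=CN1c1c(C(C)C)cccc1C(C)C)c1c(C(C)C)cccc1C(C)C)[C@H:4]([CH2:6]c1cccc(C)c1N1C(=S)N(C)CC1=O)C(=O)OC>>[PdH:1]<-1(<-[CH:6](c2cccc(c2N2C(=O)CN(C)C2=S)C)=[CH:4]1C(OC)=O)([Cl:2])<-[C:5]1N(C=CN1c1c(C(C)C)cccc1C(C)C)c1c(cccc1C(C)C)C(C)C`

The step is a beta-hydride elimination at palladium. Read the neighbours of the metal off the drawing: Pd1 carries C4, which bears the ester, and C6 sits one bond beyond C4. In the starting complex Pd1 carries a bis(diisopropylphenyl) imidazolylidene carbene and chloride. Both energies and geometries were obtained with OrbMol v2, a neural network potential. At the start H6 and C6 are held by Pd1 in an agostic contact, which the drawing omits. In the drawing Pd1-H6 forms while C6-H6 breaks; C6 joins Pd1 as part of the bound alkene.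

The forecaster worked from the drawing, the kind of step and a note on the starting form, with no number in hand. It reasoned that the agostic contact had already paid for an open site on the metal, leaving only a short slide of the hydrogen, and it pictured a low barrier. It took the strongly donating carbene opposite C4 to weaken the metal-alkyl bond, and the weak partner chloride opposite the agostic hydrogen to let a hydride form without severe strain. It also thought that flattening C4 and C6 into an alkene would relieve some crowding from the wings and the ortho-substituted aryl. Against this it weighed an alkene hindered and poor in electrons, held only moderately opposite the carbene, and it placed the hydride form slightly uphill, with conjugation to the aryl ring offsetting part of the loss. It judged the saddle late, near the product in energy, with the reverse insertion very easy. At that saddle it pictured an almost full bond from Pd1 to H6 and a well stretched C6-H6.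

Now open the calculation and take the hydrogen first, the atom the whole story turns on. At the saddle point Pd1-H6 is 1.55 Å, in the product form 1.53 Å. The guess for Pd1-H6 at the saddle point, 1.60 Å, turned out 0.05 Å too long. C6-H6 is 1.22 Å in the reactant form and 1.66 Å at the saddle. On C6-H6 in the transition state the forecaster named 1.50 Å, which is 0.16 Å too short. Then look at the other atoms around the metal. Pd1-C6 passes from 2.25 Å in the reactant form to 2.21 Å at the saddle point. Pd1-C4 moves from 2.04 Å in the reactant form to 2.13 Å at the saddle and to 2.23 Å in the product form. C4-C6 moves from 1.48 Å in the reactant form to 1.41 Å in the transition structure and to 1.37 Å in the product form. Pd1-Cl2 comes to 2.37 Å in the transition state, against 2.32 Å in the reactant form and 2.41 Å in the product form. In the reactant form Pd1-C5 is 2.07 Å, at the saddle point 2.04 Å, in the product form 1.99 Å. At the saddle point the angle C6-H6-Pd1 is 87°, in the product form 70°. Keep the whole arrangement in view as well. At the start C4 stands across Pd1 from C5, at the end the former H6 from Cl2, and no rearranged form was calculated. At the end the two groups on the bound alkene stand on one side of the double bond.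

Now for your question itself. OrbMol v2 was fitted to ωB97M-V/def2-TZVPD, and a small network taught at this level on like steps corrected the electronic energies. Keep that in mind when you read the figures that follow. Barriers start from the starting minimum, in gas-phase electronic energy, unless said otherwise. The step carries an activation barrier of 3.3 kcal/mol in electronic energy. The barrier comes from one starting conformer. Adding thermal terms gives a barrier of 2.1 kcal/mol in free energy (298 K, one atmosphere, low modes treated after Grimme). Thermal terms were taken from the potential without the correction. The guess for the barrier in electronic energy, 5.0 kcal/mol, ended up 1.7 kcal/mol too high. The end lies 1.1 kcal/mol above the start in electronic energy. On the end minus the start in electronic energy the forecaster gave 3.0 kcal/mol, which is 1.9 kcal/mol too high. The free energy of the step at 298 K comes to 1.0 kcal/mol. One barrier of the step, forward or back, is near the error of the method. The electronic energies hold no zero-point energy, and a hydrogen moves in this step.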